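Note to self, groups at the reacting atoms as drawn: in `C[Si:3](C)(C)[N:7](c1cccc([N+](=O)[O-])c1)[CH:8]=[O:6]`, N7 carries three substituents, a trimethylsilyl group through Si3, a formyl group through C8, and a phenyl ring with a nitro group meta to N7. The reactant is a formamide with silicon on its nitrogen. C8 holds one hydrogen and a double bond to O6, and O6 has no other partner. The right-hand side is `C[Si:3](C)(C)[O:6]/[CH:8]=[N:7]/c1cccc([N+](=O)[O-])c1`, a silyl imidate. Here Si3 is bonded to O6, O6 is singly bonded to C8, and a double bond joins C8 to N7, whose remaining substituent is the aryl ring. The step drawn here, read from left to right, is a 1,3-shift of a silyl group from nitrogen to oxygen.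

Now the bookkeeping at silicon: one bond forms and one breaks. Si3-O6 is the new bond on the product side, with no counterpart on the left. Si3-N7 is lost, and Si3 passes from N7 to O6 with its three methyl groups. Along the chain of N7, C8 and O6, C8-O6 drops to a single bond and N7-C8 rises to a double bond. Counting neighbours helps me keep this straight: O6 has one on the left and two on the right, C8 and Si3, while N7 has three on the left and two on the right, C8 and the ring carbon.

The geometries come from B3LYP-D3(BJ)/def2-SVP and stay the same at both levels; reaction energies are differences between the reactant and the product, each at its lowest located minimum; the comparison is of electronic energies in the gas phase. At B3LYP-D3(BJ)/def2-SVP this step's reaction energy is 1.4 kcal/mol; at B3LYP-D3(BJ)/def2-TZVP it is -0.3 kcal/mol: a shift of -1.7 kcal/mol; the two levels give the reaction energy opposite signs. In this class, with 198 steps counted, the median shift is -1.7 kcal/mol, with eight of ten between -2.3 kcal/mol and -1.5 kcal/mol; this step, one of those counted, lies inside that span. Given a further step of the class, take 1.7 kcal/mol off the value at B3LYP-D3(BJ)/def2-SVP, and the result estimates that step's reaction energy at B3LYP-D3(BJ)/def2-TZVP, give or take 0.6 kcal/mol, that span's farthest reach from its median; the margin tells how well the one level can stand in for the other in this class, not how accurate either is. Worked on this step, 1.4 kcal/mol less 1.7 kcal/mol makes -0.3 kcal/mol: the value at B3LYP-D3(BJ)/def2-TZVP, to the tenth.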